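Study notes on one step: `C[C:8](CC[CH:4]([NH2:5])[CH3:2])=[CH2:6]>>[H]/[N:5]=[CH:4]/CC[C:8](C)([CH3:6])[CH3:2]`.

The forecaster thought of an ene-type reaction, and it pictured a carbon as a migrating group in place of a hydrogen. Before going on, I want the drawing straight. C4 carries N5 and the methyl carbon C2. C8 is the internal alkene carbon, C6 is the terminal one, C8 also carries a methyl group, and two methylene groups link C4 to C8. Two bonds form, C6-H5 and C2-C8, and two break, N5-H5 and C4-C2. C4-N5 rises to a double bond and C8-C6 drops to a single bond. The reacting atoms C2, C4, N5, H5, C6 and C8 form a ring of six atoms at the transition state.

The forecaster began its energy argument with the balance of bonds. It reasoned that the step would trade C4-C2 and N5-H5 for C2-C8 and C6-H5. The forecaster judged that a carbon-carbon double bond would give way to a carbon-nitrogen double bond. The forecaster concluded that the net change would be close to thermoneutral. A transition state near the middle of the path should go with that balance.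

For the barrier, the forecaster reasoned that the decisive feature was the migration of a saturated carbon. It thought that a hydrogen would bridge two centres easily with its single orbital. The forecaster pictured the methyl group inverting through a trigonal bipyramidal geometry, with partial bonds to both C4 and C8. That inversion was expected to be costly, and the forecaster concluded that this cost would set the barrier. The forecaster pictured the forming C2-C8 bond as long at the transition state. It pictured N5-H5 as moderately stretched, with H5 sitting between N5 and C6.

Now for the calculation, one item at a time. What follows is electronic energy at ωB97M-V/def2-TZVP on geometries from B3LYP-D3(BJ)/def2-SVP in the gas phase wherever nothing else is named, with each barrier counted from the minimum at the reactant end of the path. For the whole step the calculation arrives at a 94.4 kcal/mol barrier in electronic energy above the minimum at the reactant end of the path at ωB97M-V/def2-TZVP//B3LYP-D3(BJ)/def2-SVP in the gas phase. The blind forecast of 65.0 kcal/mol for the barrier in electronic energy above the minimum at the reactant end of the path at ωB97M-V/def2-TZVP//B3LYP-D3(BJ)/def2-SVP in the gas phase was 29.4 kcal/mol too low. As to the form of the profile, the path runs in one stage.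

On to the geometry of the saddle point, starting with the bond that receives the methyl carbon. The optimised structure has C2-C8 measuring 2.35 Å at the transition state, on the way to C2-C8 measuring 1.54 Å at the product end of the path. The blind forecast of 2.20 Å for C2-C8 at the transition state was 0.15 Å too short, which counts as a hit. The hydrogen in transit comes next, and its path opens with N5-H5 measuring 1.02 Å at the reactant end of the path and reaches N5-H5 measuring 1.48 Å at the transition state. The forecast of 1.30 Å for N5-H5 was 0.18 Å too short. The remaining two bonds of the ring complete the geometry. The bond the methyl carbon leaves goes from C4-C2 measuring 1.54 Å at the reactant end of the path to C4-C2 measuring 2.11 Å at the transition state. On the receiving side of the hydrogen, the computed path passes through C6-H5 measuring 1.25 Å and ends with C6-H5 measuring 1.10 Å at the product end of the path.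

Now the electronic side of the same point. Charges are IAO charges and bond orders are Wiberg bond orders in the IAO basis, at B3LYP-D3(BJ)/def2-SVP. The migrating methyl carbon starts with -0.40 e on C2 at the reactant end of the path and carries -0.51 e on C2 at the transition state. Its new partner starts with 0.03 e on C8 at the reactant end of the path and carries 0.14 e on C8 at the transition state.

Bond orders are the last item, and they address how far along the saddle point lies. The bond order of C6-H5 at the transition state, 0.58, is larger than that of C2-C8, 0.35. The bond order of C4-C2 at the transition state, 0.48, is larger than that of N5-H5, 0.33. The two bonds that stay in place carry a C4-N5 bond order of 1.47 at the transition state and a C8-C6 bond order of 1.29. Bond by bond, C6-H5 has made 60% of its change in bond order, and C2-C8 has made 35% of its change in bond order. On the breaking side, N5-H5 has made 65% of its change in bond order, and C4-C2 has made 52% of its change in bond order. The four forming and breaking bonds have made 53% of their change in bond order on average. The blind forecast that the transition state would be central holds: this is a central transition state.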